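Take `O=C(c1cccc[c:6]1[N+:5]#[C-:9])C(F)(F)F>>O=C(c1cccc[c:6]1[C:9]#[N:5])C(F)(F)F`: what does it take to make C6-C9 and break C6-N5, and what margin belongs on the barrier of such a step?

The step drawn here, read from left to right, is a rearrangement of an isocyanide to a nitrile.

Let us read the left-hand structure patiently. The molecule is a benzene ring with two substituents on neighbouring ring carbons, and the other four ring carbons each carry a hydrogen. One substituent is a ketone group: its carbonyl carbon is joined to the ring on one side and to a trifluoromethyl group on the other. The second substituent stands on C6, the one ring carbon that carries a label in the reaction. C6 is bonded to N5, and N5 is bonded to C9 by a triple bond. C9 is the terminal atom of this unit and bears nothing further. The formal charges are drawn on these two atoms: a positive one on N5 and a negative one on C9. No other atom in the molecule has a formal charge.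

The step has one bond to form and one to break, and both are at C6: C6-C9 forms and C6-N5 breaks. N5 and C9 stay bonded to each other, and the triple bond between them is drawn on both sides. The other ring atoms, the carbonyl group and the trifluoromethyl group carry no labels, and no bond among them changes. The equation has a single molecule on each side, with no second partner.

In the product, `[N:5]#[C:9][c:6]1ccccc1C(=O)C(F)(F)F`, the new bond joins C6 to C9, N5 is now the terminal atom, and the formal charges are gone: C6 bears a cyano group, next to the ketone.

Both barriers count from the reactant at its lowest located minimum, at B3LYP-D3(BJ)/def2-SVP in the gas phase, with geometries and harmonic frequencies of that level; in this class one molecule passes through the saddle point.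

Added here is the change in zero-point energy, the energy that a molecule's vibrations keep even at absolute zero.

The barrier goes from 42.4 kcal/mol in electronic energy to 40.8 kcal/mol with zero-point energy: by -1.6 kcal/mol.

Four in five of 192 counted reactions of the class show a correction from -1.8 kcal/mol to -1.6 kcal/mol, median -1.6 kcal/mol.

For a further reaction of the class: its electronic barrier less 1.6 kcal/mol, margin 0.2 kcal/mol: enough in at least four of five counted reactions.

42.4 kcal/mol less 1.6 kcal/mol leaves 40.8 kcal/mol; computed: 40.8 kcal/mol; the gap, 0.0 kcal/mol, lies inside the margin.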